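`N#CCC1(CC#N)C[C:1]([C:2](=[O:10])[O-:4])([N+:8](=[O:9])[O-:3])C1`

What can be read off the drawing before anything is calculated? C1 carries the carboxylate through C2 and the nitro group through N8, and C1 is also a member of a four-membered ring. The ring carbon across from C1 bears two cyanomethyl groups. The formal negative charge of the anion sits on O4, while the nitro group carries a plus on N8 and a minus on O3. The step as drawn is `N#CCC1(CC#N)C[C:1]([C:2](=[O:10])[O-:4])([N+:8](=[O:9])[O-:3])C1>>N#CCC1(CC#N)C[C:1](=[N+:8]([O-:9])[O-:3])C1.[C:2](=[O:10])=[O:4]`.

As drawn, from left to right, this step is a loss of carbon dioxide from a nitroacetate anion.

The drawing fixes the bond changes. C2-C1 breaks, no bond forms, C1-N8 and C2-O4 rise to double bonds, and N8-O9 drops to a single bond, with O9 and O3 each bearing a minus charge on the right side. It leaves open the cost of these changes.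

The forecaster reasoned that the nitro group would take up the electron pair left behind on C1. It thought that the carboxylate leaving the side of the nitro group would relieve repulsion. The forecaster argued that a trigonal C1 in the four-membered ring would cost energy that an open-chain analogue would not pay. The forecaster concluded that the barrier would sit above that of a nitroacetate free of the ring. It reasoned that neutral carbon dioxide and a charge shared by O9 and O3 would outweigh that cost. The step was expected to be downhill, with the ring keeping the gain in check.

How high is the climb? Before any number means something, its setting has to be fixed. The setting, unless another is named: electronic energy, ωB97M-V/def2-TZVP//B3LYP-D3(BJ)/ma-def2-SVP (with p functions on hydrogen), a conductor-like polarizable continuum model of water, with a barrier measured from the reactant at its lowest located minimum; the geometries were optimised in that medium too.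

The calculation finds a barrier that comes to 19.9 kcal/mol in electronic energy above the reactant at its lowest located minimum at ωB97M-V/def2-TZVP//B3LYP-D3(BJ)/ma-def2-SVP (with p functions on hydrogen) in a conductor-like polarizable continuum model of water. The blind forecast of 22.0 kcal/mol for the barrier in electronic energy above the reactant at its lowest located minimum at ωB97M-V/def2-TZVP//B3LYP-D3(BJ)/ma-def2-SVP (with p functions on hydrogen) in a conductor-like polarizable continuum model of water proved 2.1 kcal/mol too high.

A sceptic asks next where the count begins. There are no two partners to separate here, but there is a second zero, at the end of the path itself. The computed climb here is a barrier that comes to 19.8 kcal/mol in electronic energy above the minimum at the reactant end of the path at ωB97M-V/def2-TZVP//B3LYP-D3(BJ)/ma-def2-SVP (with p functions on hydrogen) in a conductor-like polarizable continuum model of water.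

How far does the number depend on the method? Level after level on the same structures (the saddle point and the minima on both sides, from B3LYP-D3(BJ)/ma-def2-SVP (with p functions on hydrogen)), the barrier in electronic energy above the reactant at its lowest located minimum in a conductor-like polarizable continuum model of water reads 15.8 kcal/mol at B3LYP-D3(BJ)/ma-def2-SVP (with p functions on hydrogen), 13.7 kcal/mol at B3LYP-D3(BJ)/def2-TZVP, 18.1 kcal/mol at M06-2X/def2-TZVP, 17.1 kcal/mol at PBE0-D3(BJ)/def2-TZVP and 19.9 kcal/mol at ωB97M-V/def2-TZVP.

What remains is where the step leads: does it release energy or cost energy? The path ends with a reaction energy that comes to 13.8 kcal/mol in electronic energy between the minima at the two ends of the path at ωB97M-V/def2-TZVP//B3LYP-D3(BJ)/ma-def2-SVP (with p functions on hydrogen) in a conductor-like polarizable continuum model of water. The geometry's own method returns a reaction energy that comes to 11.5 kcal/mol in electronic energy between the minima at the two ends of the path at B3LYP-D3(BJ)/ma-def2-SVP (with p functions on hydrogen) in a conductor-like polarizable continuum model of water. Full separation brings a reaction energy that comes to 17.3 kcal/mol in electronic energy between the separate, relaxed molecules of the two sides at ωB97M-V/def2-TZVP//B3LYP-D3(BJ)/ma-def2-SVP (with p functions on hydrogen) in a conductor-like polarizable continuum model of water. The blind forecast of -6.0 kcal/mol for the reaction energy in electronic energy between the separate, relaxed molecules of the two sides at ωB97M-V/def2-TZVP//B3LYP-D3(BJ)/ma-def2-SVP (with p functions on hydrogen) in a conductor-like polarizable continuum model of water proved 23.3 kcal/mol too low.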